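Read as drawn, the reaction `CC(=O)[N-:8][N+:7](C)=[CH2:4].O=[N+]([O-])[CH:3]=[CH2:2]>>CC(=O)[N:8]1[N:7](C)[CH2:4][C@H:3]([N+](=O)[O-])[CH2:2]1` carries an acetyl group on N8, a methyl group on N7 and a nitro group on C3. The step drawn here, read from left to right, is a 1,3-dipolar cycloaddition of an azomethine imine to an alkene.

The azomethine imine `[CH2:4]=[N+:7](C)[N-:8]C(C)=O` has its reacting atoms in a chain, C4, N7 and N8. C4 is a methylene end, with two hydrogens and a double bond to N7. N7 bears the formal positive charge and, beside C4 and N8, the methyl group. N8 bears the formal negative charge and is joined to the carbonyl carbon of the acetyl group, so a carbonyl group stands right next to this reacting atom. The alkene `[CH2:2]=[CH:3][N+](=O)[O-]` has two carbons. C2 is its unsubstituted end, a methylene with two hydrogens. C3 holds one hydrogen and the nitro group, which is attached through its nitrogen and carries its own pair of formal charges.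

The drawing links the two molecules crosswise: the methylene end C4 meets the nitro-bearing C3, and N8 meets the methylene end C2. Two bonds form, C4-C3 and N8-C2. C4-N7 drops to a single bond, and C3-C2 drops to a single bond. No atom leaves, and the product `CC(=O)N1C[C@@H]([N+](=O)[O-])CN1C` holds every atom of both reactants.

The product has a five-membered ring, which runs through N8, N7, C4, C3 and C2 and closes back on N8. The nitrogen-nitrogen bond of the azomethine imine stays in that ring. The formal charges on N7 and N8 are gone, and both ring nitrogens are drawn neutral, while the nitro group keeps its pair. The substituents stay where they were: the acetyl group on N8, the methyl group on N7, the nitro group on C3. C3 is now a stereocentre, drawn with a defined configuration and standing between two ring methylenes. C4 links it to N7, and C2 links it to N8.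

The transition state of this step has the endo shape. The question here is where that saddle point stands on the path that runs down from it to both ends.

Counted from the complex of the two partners, the energies are electronic, at B3LYP-D3(BJ)/def2-SVP in the gas phase; how far a bond has come is measured by the share made of its change in Wiberg bond order from end to end of the path. This step's barrier is 2.7 kcal/mol and its reaction energy -38.4 kcal/mol. At the saddle point C4-C3 measures 2.46 Å (bond order 0.21) and N8-C2 measures 2.06 Å (bond order 0.40). 27%: so far, on the mean, the two forming bonds have come at the saddle point; over 120 steps of the class, computed alike, the median is 31%, and the middle eight tenths run from 27% to 34%: this step lies at the lower edge of that span, within a point of its end. Of these steps the half with a reaction energy of -37.5 kcal/mol or under has its saddle points at a median of 31%, the other half at 32%: within a point of each other: in this class the two halves do not part; this step is of the more downhill half. Three classes computed alike, in the order of their median reaction energies, each with that median and with the median of how far the bonds have come at its saddle points: this step's own class, 120 steps: -37.5 kcal/mol, 31%; 45 steps of the kind a 1,3-dipolar cycloaddition of an azimine to an alkene: -26.9 kcal/mol, 39%; 34 steps of the kind a [2+2] cycloreversion of a beta-lactam to an alkene and an isocyanate: +13.8 kcal/mol, 66%. Within 4 points of the median of this step's class: there lie eight of ten or more of its steps, and so much a next step of the class has to allow for.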